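Let us begin with what is drawn: `C/[N+:2]([O-:8])=[CH:9]/C1CC1.C/[CH:4]=[CH:6]\C(F)(F)F>>C[N:2]1[O:8][C@H:6](C(F)(F)F)[C@H:4](C)[C@@H:9]1C1CC1`. C9 carries a cyclopropyl group and is double-bonded to N2, which also bears a methyl group and O8. On the other partner, C4 carries a methyl group and C6 a trifluoromethyl group, cis across the double bond. Two bonds form, C9-C4 and O8-C6, and they close a ring of five atoms in the product. C9-N2 drops to a single bond, and C4-C6 drops to a single bond.

As drawn, from left to right, this step is a 1,3-dipolar cycloaddition of a nitrone to an alkene.

What should this cost? From these groups the forecaster reasoned that the barrier should stand above that of the simplest nitrone with ethylene. The forecaster argued that the cis alkene would push it up, and that the trifluoromethyl group close to the forming oxygen bond would do the same. The cyclopropyl group on C9 and the methyl group on nitrogen should add to this. The pull of the trifluoromethyl group on the double bond should partly compensate by narrowing the gap between the interacting orbitals. The forecaster reasoned that two pi bonds traded for two sigma bonds should make the step strongly downhill, and that the cis placing of methyl and trifluoromethyl in the product would take some of that back.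

Before the first energy goes on the board, here the level is ωB97M-V/def2-TZVP//B3LYP-D3(BJ)/def2-SVP in the gas phase, energies are told in electronic energy and a barrier is measured from the separated molecules, save where something else is named. The calculation finds a 14.5 kcal/mol barrier above the separated molecules, in electronic energy at ωB97M-V/def2-TZVP//B3LYP-D3(BJ)/def2-SVP in the gas phase. As for the height of the climb, the blind forecast of 17.0 kcal/mol for the barrier in electronic energy above the separated molecules at ωB97M-V/def2-TZVP//B3LYP-D3(BJ)/def2-SVP in the gas phase came out 2.5 kcal/mol too high.

Now we walk through the kinds of energy. Zero-point energy brings us to a 16.3 kcal/mol barrier above the separated molecules, in electronic energy with zero-point energy at ωB97M-V/def2-TZVP//B3LYP-D3(BJ)/def2-SVP in the gas phase. Enthalpy gives a 15.4 kcal/mol barrier above the separated molecules, in enthalpy at ωB97M-V/def2-TZVP//B3LYP-D3(BJ)/def2-SVP in the gas phase. For free energy we first write a 31.3 kcal/mol barrier above the separated molecules, in free energy (harmonic, 1 atm) at ωB97M-V/def2-TZVP//B3LYP-D3(BJ)/def2-SVP in the gas phase. Treating the low modes apart, we have a 31.0 kcal/mol barrier above the separated molecules, in free energy (low modes after Grimme, 1 atm) at ωB97M-V/def2-TZVP//B3LYP-D3(BJ)/def2-SVP in the gas phase.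

A standard state says at what pressure or concentration each species is counted, and for dissolved molecules the reference is a fixed concentration rather than a fixed pressure. Moving to that reference, we write a 29.4 kcal/mol barrier above the separated molecules, in free energy (harmonic, 1 M) at ωB97M-V/def2-TZVP//B3LYP-D3(BJ)/def2-SVP in the gas phase. With the low modes treated apart again, the entry is a 29.1 kcal/mol barrier above the separated molecules, in free energy (low modes after Grimme, 1 M) at ωB97M-V/def2-TZVP//B3LYP-D3(BJ)/def2-SVP in the gas phase.

So far every count has started from the separated molecules. The two partners also form a complex, and a count can start there. From that complex we have a 19.6 kcal/mol barrier above the complex of the two partners, in electronic energy at ωB97M-V/def2-TZVP//B3LYP-D3(BJ)/def2-SVP in the gas phase. The same zero in free energy gives a 25.1 kcal/mol barrier above the complex of the two partners, in free energy (harmonic, 1 M) at ωB97M-V/def2-TZVP//B3LYP-D3(BJ)/def2-SVP in the gas phase.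

Last, where does the step lead? The path ends with a reaction energy that comes to -26.0 kcal/mol between the minima at the two ends of the path, in electronic energy at ωB97M-V/def2-TZVP//B3LYP-D3(BJ)/def2-SVP in the gas phase. The geometry level has a reaction energy that comes to -19.4 kcal/mol between the minima at the two ends of the path, in electronic energy at B3LYP-D3(BJ)/def2-SVP in the gas phase. We also note a reaction energy that comes to -32.5 kcal/mol between the separate, relaxed molecules of the two sides, in electronic energy at ωB97M-V/def2-TZVP//B3LYP-D3(BJ)/def2-SVP in the gas phase. The blind forecast of -30.0 kcal/mol for the reaction energy in electronic energy between the separate, relaxed molecules of the two sides at ωB97M-V/def2-TZVP//B3LYP-D3(BJ)/def2-SVP in the gas phase came out 2.5 kcal/mol too high.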